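`[CH:7]#[CH:8].C1CC(O[BH:9]OC2CCC2)C1`

What happens between these two molecules, and what barrier belongs to the step?

Let us begin with the groups at the reacting atoms. Boron B9 bears the hydrogen H9 and two cyclobutyloxy groups, each bound to it through oxygen. Each of these groups holds a four-membered carbon ring, attached to its oxygen through one ring carbon. In the other molecule, ethyne, C7 and C8 are joined by a triple bond, and each bears one hydrogen. Neither molecule carries a formal charge. The reaction as drawn is `[CH:7]#[CH:8].C1CC(O[BH:9]OC2CCC2)C1>>C1CC(O[B:9](OC2CCC2)[CH:7]=[CH2:8])C1`. As drawn, from left to right, this step is a hydroboration of an alkyne by a free monomeric borane, boron and hydrogen adding to one side over four centres.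

Three drawn bonds change between the named atoms: C7-B9 forms, C8-H9 forms, and B9-H9 breaks. The link C7-C8 is a triple bond in ethyne and a double bond in the product. What is new in the product is a vinyl group on boron: C7 now bears B9, and C8, with the former H9 as its second hydrogen, is a methylene end.

The geometries come from B3LYP-D3(BJ)/def2-SVP; the barriers, electronic energies in the gas phase, count from the separated molecules. 31.5 kcal/mol at B3LYP-D3(BJ)/def2-SVP, 34.5 kcal/mol at ωB97M-V/def2-TZVP: this step's barrier moves by +3.0 kcal/mol between the two. Eight of ten of the 67 steps of its class computed alike show a move between +1.0 kcal/mol and +2.9 kcal/mol, with a median of +1.5 kcal/mol: this step lies over the upper end of that span. Take the barrier at B3LYP-D3(BJ)/def2-SVP of a next step computed alike and add the median of its class; the barrier at ωB97M-V/def2-TZVP should lie within 1.4 kcal/mol of that: in the class itself that held for eight of ten or more of the steps. 3.0 kcal/mol is this step's miss with nothing added, 1.5 kcal/mol its miss with the median added (31.5 kcal/mol gives 33.0 kcal/mol, against 34.5 kcal/mol at ωB97M-V/def2-TZVP); the second is outside the allowance. The 67 steps counted include this step.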